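You asked: this azide and this alkyne can join in two orientations, so how do the two paths compare?

Let us begin with the drawings, and stay with them for a while, for a good deal can be read there. The azide `Fc1ccc([N:4]=[N+:7]=[N-:3])cc1` is a chain of three nitrogen atoms. N4 carries the aromatic ring, and that ring has a fluorine atom opposite N4. N7 stands in the middle of the chain, and N3 stands at its open end with no group on it. The alkyne `CC[C:5]#[CH:6]` has an ethyl group on C5 and a hydrogen on C6. Each partner therefore offers two different ends, and there are two ways to match them.

The substituted carbon at substituted nitrogen path is drawn as `Fc1ccc([N:4]=[N+:7]=[N-:3])cc1.CC[C:5]#[CH:6]>>CC[c:5]1[n:4](-c2ccc(F)cc2)[n:7][n:3][cH:6]1`. Here N4-C5 forms and N3-C6 forms. In its product, `CC[c:5]1[cH:6][n:3][n:7][n:4]1-c1ccc(F)cc1`, the ethyl group on C5 and the aromatic ring on N4 are neighbours on the new ring.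

The substituted carbon at terminal nitrogen path is drawn as `Fc1ccc([N:4]=[N+:7]=[N-:3])cc1.CC[C:5]#[CH:6]>>CC[c:5]1[n:3][n:7][n:4](-c2ccc(F)cc2)[cH:6]1`. Here N4-C6 forms and N3-C5 forms. In its product, `CC[c:5]1[cH:6][n:4](-c2ccc(F)cc2)[n:7][n:3]1`, C6 and its hydrogen stand between the carbon with the ethyl group and the nitrogen with the aromatic ring.

Each product holds a ring of five atoms. Neither path breaks a bond as drawn, and the atoms of each partner stay joined to one another throughout. The two paths differ in the pairing alone.

What would one expect from these drawings? The forecaster reasoned that the ethyl group and the fluorophenyl ring would each have only a weak electronic effect. It reasoned that the orbital arguments for the two pairings would largely cancel. The forecaster pictured the ethyl group and the aromatic ring coming close on adjacent atoms in a path bonding C5 to N4. It expected the two groups to stay apart in a path bonding C5 to N3. The forecaster expected that the substituted carbon at terminal nitrogen path would have the lower barrier.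

The setting, unless another is named: electronic energy, ωB97M-V/def2-TZVP//B3LYP-D3(BJ)/def2-SVP, the gas phase, with a barrier measured from the separated molecules. The blind forecast that the substituted carbon at terminal nitrogen path would have the lower barrier does not hold: the barrier in electronic energy above the separated molecules at ωB97M-V/def2-TZVP//B3LYP-D3(BJ)/def2-SVP in the gas phase on the substituted carbon at terminal nitrogen path, 20.3 kcal/mol, and that on the substituted carbon at substituted nitrogen path, 19.6 kcal/mol, are about the same.

Stated as a gap between the two paths, the barrier in electronic energy above the separated molecules at ωB97M-V/def2-TZVP//B3LYP-D3(BJ)/def2-SVP in the gas phase of the substituted carbon at substituted nitrogen path and that of the substituted carbon at terminal nitrogen path lie 0.7 kcal/mol apart, which counts as about the same. As for naming one path, the substituted carbon at substituted nitrogen path and the substituted carbon at terminal nitrogen path lie too close to name a winner.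

Now let us look inside each saddle point, one question at a time, and start with distances. The substituted carbon at substituted nitrogen path has N4-C5 and N3-C6 as its forming pair. Here N3-C6 at the transition state of the substituted carbon at substituted nitrogen path, 2.09 Å, is shorter than N4-C5, 2.28 Å. The substituted carbon at terminal nitrogen path has N4-C6 and N3-C5 as its forming pair. There N3-C5 at the transition state of the substituted carbon at terminal nitrogen path, 2.15 Å, is shorter than N4-C6, 2.22 Å.

Distances are one measure, and bond order is another. Bond orders are Wiberg bond orders in the IAO basis, at B3LYP-D3(BJ)/def2-SVP. How far have the forming bonds come at the saddle points? The mean share of their change in bond order that the two forming bonds have made at the transition state of the substituted carbon at terminal nitrogen path, 22%, and that at the transition state of the substituted carbon at substituted nitrogen path, 22%, are about the same. On the position along the reaction, the transition state is early in both paths.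

Next, how evenly does each pair of bonds form? The synchronicity at the transition state of the substituted carbon at substituted nitrogen path, 0.87, is smaller than that at the transition state of the substituted carbon at terminal nitrogen path, 0.96. Within the second pairing, at the transition state of the substituted carbon at terminal nitrogen path, N3-C5 and N4-C6 are about equally far along.

Now turn to the two products. The reaction energy in electronic energy between the separate, relaxed molecules of the two sides at ωB97M-V/def2-TZVP//B3LYP-D3(BJ)/def2-SVP in the gas phase on the substituted carbon at terminal nitrogen path, -71.6 kcal/mol, and that on the substituted carbon at substituted nitrogen path, -71.1 kcal/mol, are about the same.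

One further pair of barriers remains for you to set beside the ones above. The barrier in electronic energy above the separated molecules at B3LYP-D3(BJ)/def2-SVP in the gas phase on the substituted carbon at terminal nitrogen path, 14.5 kcal/mol, and that on the substituted carbon at substituted nitrogen path, 13.7 kcal/mol, are about the same.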